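`C[C:7](=O)[O:3]/[C:8](C)=[N:5]/C1CC1>>C[C:7](=O)[N:5](C1CC1)[C:8](C)=[O:3]`

`COC/[N:5]=[C:8](\C)[O:3][C:7](C)=O>>COC[N:5]([C:8](C)=[O:3])[C:7](C)=O`

The two reactions drawn here belong to one class: read from left to right, each is a Mumm rearrangement.

The single change between the two structures is the group on N5: the cyclopropyl member carries a cyclopropyl group there, the methoxymethyl member a methoxymethyl group. The cyclopropyl group is a three-membered carbon ring, attached through one ring carbon. The methoxymethyl group is attached through its methylene carbon, which bears a methoxy oxygen. The rest of each molecule is identical. In each reactant, C8 carries a methyl group, a double bond to N5 and a single bond to O3, and O3 carries an acetyl group through its carbonyl carbon, C7. In the reaction, N5-C7 forms and O3-C7 breaks, handing the acetyl group from oxygen to nitrogen. C8-O3 rises to a double bond, and C8-N5 drops to a single bond. N5 gains a bond in this step, and the varied group sits directly on it. That group's own bond to N5 is drawn on both sides of the reaction. Each product is an imide: N5 holds the varied group and two acetyl groups, one built on C7, the other on C8 with O3 as its carbonyl oxygen.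

Both kinds of energy are computed on one set of geometries, optimised at B3LYP-D3(BJ)/def2-SVP, with the harmonic frequencies from there; no lower barrier is named where the two lie within 1.0 kcal/mol; either member's barrier starts from the reactant at its lowest located minimum; the level and the medium stay the same throughout: B3LYP-D3(BJ)/def2-SVP, in the gas phase; the free energies are for 298.15 K, each molecule taken as an ideal gas at 1 atm.

The barriers in electronic energy are 20.2 kcal/mol for the cyclopropyl member and 16.4 kcal/mol for the methoxymethyl member: the two lie 3.8 kcal/mol apart, and the methoxymethyl member has the lower barrier.

In free energy the barrier is 19.9 kcal/mol for the cyclopropyl member and 17.1 kcal/mol for the methoxymethyl member; the methoxymethyl member's is the lower by 2.8 kcal/mol.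

With the change of the kind of energy the cyclopropyl member's barrier moves by -0.3 kcal/mol and the methoxymethyl member's by +0.7 kcal/mol; taken as the methoxymethyl member's barrier less the cyclopropyl member's, the gap is -3.8 kcal/mol in electronic energy and -2.8 kcal/mol in free energy, a move of 1.0 kcal/mol.

Taking the counted pairs of the class together, 141 pairs of 117 reactions, the median size of a barrier's move is 0.3 kcal/mol, that of a gap's move 0.3 kcal/mol; 0.6 kcal/mol or less is the move of eight gaps in ten; among the 74 pairs with a called gap in electronic energy the order is the same in free energy for 69, the other way round for none and too close to call for 5; the count takes in this pair too.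

Where a further pair of the class comes in, the gap in free energy is estimated as the gap in electronic energy, plus or minus 0.6 kcal/mol in eight cases of ten; a barrier by itself moves by 0.3 kcal/mol in the median, no further than a gap (0.3 kcal/mol); what is counted is what the change of the kind of energy does to a pair's gap, not the error of the harmonic treatment.

Here the gap moves by 1.0 kcal/mol, which is beyond the allowance of 0.6 kcal/mol; the methoxymethyl member has the lower barrier in electronic energy and in free energy alike: the order holds.

How often such an estimate holds was counted on some computed cases of the class; for further cases it may hold less often.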